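`C/[N+:3]([O-:4])=[CH:7]/c1cccc(Cl)c1.C/[CH:6]=[CH:1]\C=O`

The ring in which the bonds change has five reacting atoms at the saddle point: N3, O4, C6, C1 and C7. The step as drawn is `C/[N+:3]([O-:4])=[CH:7]/c1cccc(Cl)c1.C/[CH:6]=[CH:1]\C=O>>C[N:3]1[O:4][C@H:6](C)[C@H:1](C=O)[C@@H:7]1c1cccc(Cl)c1`.

The step drawn here, read from left to right, is a 1,3-dipolar cycloaddition of a nitrone to an alkene.

Reading the left side: in the nitrone, N3 carries a methyl group and the formal positive charge, O4 carries the formal negative charge, and N3 is double-bonded to C7, which holds the chlorophenyl ring. In the alkene, C6 with its methyl group is double-bonded to C1 with its formyl group. Two bonds form, C7-C1 and O4-C6. C7-N3 drops to a single bond, and C1-C6 drops to a single bond. The oxygen ends up on the carbon with the methyl group, and the carbon with the formyl group ends up bonded to the carbon with the chlorophenyl ring. The product `C[C@H:6]1[O:4][N:3](C)[C@@H:7](c2cccc(Cl)c2)[C@H:1]1C=O` has a five-membered ring with N3 and O4 as neighbours, and every atom of both partners stands in it. This saddle point is exo, with the formyl group s-trans to the reacting C1-C6 double bond.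

The saddle point and the minima on both sides were optimised at B3LYP-D3(BJ)/def2-SVP, and every other level below is a single point on those structures. So, open questions: how high is the barrier at that level, how large is the reaction energy, and how far do these two numbers differ from level to level?

For the numbers, here the level is B3LYP-D3(BJ)/def2-SVP in the gas phase, energies are told in electronic energy and a barrier is measured from the separated molecules, save where something else is named. In the calculation the two molecules face a 6.1 kcal/mol barrier at B3LYP-D3(BJ)/def2-SVP in the gas phase, in electronic energy, above the separated molecules. The whole step carries a reaction energy of -20.3 kcal/mol at B3LYP-D3(BJ)/def2-SVP in the gas phase, in electronic energy, between the separate, relaxed molecules of the two sides.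

Now the single points, starting with B3LYP/6-31G(d). Here the two molecules have to pass a 17.3 kcal/mol barrier at B3LYP/6-31G(d)//B3LYP-D3(BJ)/def2-SVP in the gas phase, in electronic energy, above the separated molecules. For the whole step this level has a reaction energy of -12.7 kcal/mol at B3LYP/6-31G(d)//B3LYP-D3(BJ)/def2-SVP in the gas phase, in electronic energy, between the separate, relaxed molecules of the two sides. Going from B3LYP-D3(BJ)/def2-SVP to B3LYP/6-31G(d)//B3LYP-D3(BJ)/def2-SVP, in electronic energy in the gas phase, raises the barrier, counted from the separated molecules, by 11.2 kcal/mol.

What about M06-2X/def2-TZVP? These single points give a 9.3 kcal/mol barrier at M06-2X/def2-TZVP//B3LYP-D3(BJ)/def2-SVP in the gas phase, in electronic energy, above the separated molecules. From reactants to product they come to a reaction energy of -26.3 kcal/mol at M06-2X/def2-TZVP//B3LYP-D3(BJ)/def2-SVP in the gas phase, in electronic energy, between the separate, relaxed molecules of the two sides. Going from B3LYP-D3(BJ)/def2-SVP to M06-2X/def2-TZVP//B3LYP-D3(BJ)/def2-SVP, in electronic energy in the gas phase, raises the barrier, counted from the separated molecules, by 3.2 kcal/mol.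

Two levels remain, ωB97X-D/6-311+G(d,p) and ωB97X-D/def2-TZVP, one functional name with two basis sets. Take the Pople-style name of the pair next: the saddle point comes out with a 9.2 kcal/mol barrier at ωB97X-D/6-311+G(d,p)//B3LYP-D3(BJ)/def2-SVP in the gas phase, in electronic energy, above the separated molecules. The step as a whole has a reaction energy of -25.8 kcal/mol at ωB97X-D/6-311+G(d,p)//B3LYP-D3(BJ)/def2-SVP in the gas phase, in electronic energy, between the separate, relaxed molecules of the two sides. Going from B3LYP-D3(BJ)/def2-SVP to ωB97X-D/6-311+G(d,p)//B3LYP-D3(BJ)/def2-SVP, in electronic energy in the gas phase, raises the barrier, counted from the separated molecules, by 3.1 kcal/mol.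

And the other basis set? The same structures now carry an 11.3 kcal/mol barrier at ωB97X-D/def2-TZVP//B3LYP-D3(BJ)/def2-SVP in the gas phase, in electronic energy, above the separated molecules. For reactants to product the value is a reaction energy of -24.2 kcal/mol at ωB97X-D/def2-TZVP//B3LYP-D3(BJ)/def2-SVP in the gas phase, in electronic energy, between the separate, relaxed molecules of the two sides. Going from B3LYP-D3(BJ)/def2-SVP to ωB97X-D/def2-TZVP//B3LYP-D3(BJ)/def2-SVP, in electronic energy in the gas phase, raises the barrier, counted from the separated molecules, by 5.2 kcal/mol.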